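`c1csc([C:9]#[CH:4])c1.C[B:7](C)[Cl:6]>>C[B:7](C)/[C:9](c1cccs1)=[CH:4]\[Cl:6]`

`FC(F)(F)[C:9]#[CH:4].C[B:7](C)[Cl:6]>>C[B:7](C)/[C:9](C(F)(F)F)=[CH:4]\[Cl:6]`

Taken from left to right as drawn, each of the two reactions is a haloboration of an alkyne, boron and the halogen adding to one side over four centres.

The single change between the two reactions is the group on C9: a 2-thienyl group in the 2-thienyl member, a trifluoromethyl group in the trifluoromethyl member. The 2-thienyl group is a ring of five atoms, one of them sulfur, attached through the ring carbon next to sulfur; the trifluoromethyl group is a carbon bearing three fluorines. The left-hand side of each member holds two separate molecules: a terminal alkyne, with C9 and C4 joined by a triple bond, and a borane in which B7 carries two methyl groups and Cl6. The right-hand side holds one molecule, an alkene in which C9 carries B7 and C4 carries Cl6. Two bonds are new on the right-hand side, C9-B7 and C4-Cl6, and B7-Cl6 is lost. C9-C4, triple on the left-hand side, is double on the right-hand side. On the left-hand side the changed group sits directly on C9, an atom of the triple bond; on the right-hand side it sits on the same atom, beside B7. C4 is separated from the group by C9 on each side.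

Right-hand side less left-hand side, taken between the separate, relaxed molecules of the two sides: that is either member's reaction energy; the same structures, those optimised in the gas phase, are used in both media; only the medium changes; the reaction energies stay electronic and at B3LYP-D3(BJ)/def2-SVP; lower means more negative or less positive, and a lower member is named only where the two differ by more than 1.0 kcal/mol. For the reaction energy in the gas phase the calculation returns -13.7 kcal/mol for the 2-thienyl member and -22.7 kcal/mol for the trifluoromethyl member; the two differ by 9.0 kcal/mol, with the trifluoromethyl member the lower. The reaction energies in a conductor-like polarizable continuum model of toluene are -12.7 kcal/mol (the 2-thienyl member) and -21.6 kcal/mol (the trifluoromethyl member); the trifluoromethyl member's reaction energy is the lower of the two, by 8.9 kcal/mol. Subtracting the 2-thienyl member's reaction energy from the trifluoromethyl member's gives the energy of a formal exchange: the trifluoromethyl member's reaction forwards, the 2-thienyl member's backwards. The step from the gas phase to the conductor-like model of toluene changes the reaction energy of the 2-thienyl member by +1.0 kcal/mol and that of the trifluoromethyl member by +1.1 kcal/mol; the difference was -9.0 kcal/mol and becomes -8.9 kcal/mol: a change of 0.1 kcal/mol. From 61 reactions of this class 52 pairs were formed and counted: a pair's difference changes by a median of 0.2 kcal/mol, against 0.6 kcal/mol for a reaction energy alone, both as sizes; in eight pairs out of ten the change is 0.2 kcal/mol or less; for the 28 pairs that can be ranked in the gas phase, the ranking in the conductor-like model of toluene is the same in 26, reversed in none and too close to call in 2; this pair was itself counted for the class. On a further pair from this class, the difference in the gas phase serves as the estimate in the conductor-like model of toluene, to within 0.2 kcal/mol eight times out of ten; the ranking is kept in 26 of 28 ranked pairs; one reaction energy alone shifts by 0.6 kcal/mol in the median, at least double the 0.2 kcal/mol of a difference; the 0.2 kcal/mol reflects how the differences scatter, not how accurate the continuum model is. This pair: a change of 0.1 kcal/mol in the difference, within the 0.2 kcal/mol that covers eight pairs in ten; the trifluoromethyl member stays the lower member, in the gas phase and in the conductor-like model of toluene.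

How often such an estimate holds was counted on some computed cases of the class; for further cases it may hold less often.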